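In `N#CC[N+:10]#[C-:11].CO[c:1]1[n:9][n:6][c:4](OC)[n:8][n:3]1>>CO[C@:1]12[C:11](=[N:10]CC#N)[C@:4](OC)([N:6]=[N:9]1)[N:8]=[N:3]2`, a methoxy group is attached to each of the ring carbons C1 and C4, and each of these carbons has two ring nitrogens as neighbours: N3 and N9 at C1, N6 and N8 at C4. The terminal carbon C11 is bonded to N10, and N10 carries a methylene group that bears the cyano group. As drawn, from left to right, this step is a [4+1] cycloaddition of an isocyanide to a 1,2,4,5-tetrazine. The single carbon C11 forms two new bonds, C11-C1 and C11-C4, and becomes a one-atom bridge between the two methoxy-bearing carbons. N3-N8 and N6-N9 rise to double bonds, while C1-N3, C1-N9, N8-C4 and C4-N6 drop to single bonds. C11-N10 is drawn as a double bond in the product.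

How high is the saddle point on the way to this product? And what becomes of that height when the kind of energy or the starting point of the count is changed? Unless something else is named, an energy here is an electronic energy at ωB97M-V/def2-TZVP on geometries from B3LYP-D3(BJ)/def2-SVP in the gas phase and a barrier is counted from the separated molecules. The calculation places the saddle point at a barrier of 22.4 kcal/mol above the separated molecules, in electronic energy at ωB97M-V/def2-TZVP//B3LYP-D3(BJ)/def2-SVP in the gas phase. The next kind of energy brings a barrier of 23.0 kcal/mol above the separated molecules, in electronic energy with zero-point energy at ωB97M-V/def2-TZVP//B3LYP-D3(BJ)/def2-SVP in the gas phase. Then comes a barrier of 22.6 kcal/mol above the separated molecules, in enthalpy at ωB97M-V/def2-TZVP//B3LYP-D3(BJ)/def2-SVP in the gas phase.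

The quantity that enters the rate constant of a step is the difference between the transition state and the reactants with all thermal motion at a given temperature counted in. For this saddle point the harmonic treatment yields a barrier of 34.6 kcal/mol above the separated molecules, in free energy (harmonic, 1 atm) at ωB97M-V/def2-TZVP//B3LYP-D3(BJ)/def2-SVP in the gas phase. The treatment of the low modes brings a barrier of 36.0 kcal/mol above the separated molecules, in free energy (low modes after Grimme, 1 atm) at ωB97M-V/def2-TZVP//B3LYP-D3(BJ)/def2-SVP in the gas phase. The standard state is the last thing varied here. With the low-mode treatment it yields a barrier of 34.1 kcal/mol above the separated molecules, in free energy (low modes after Grimme, 1 M) at ωB97M-V/def2-TZVP//B3LYP-D3(BJ)/def2-SVP in the gas phase. With the harmonic treatment it yields a barrier of 32.7 kcal/mol above the separated molecules, in free energy (harmonic, 1 M) at ωB97M-V/def2-TZVP//B3LYP-D3(BJ)/def2-SVP in the gas phase.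

From where is the barrier counted? The two partners also form a complex, and this minimum offers a second zero. Read from there, the saddle point has a barrier of 31.0 kcal/mol above the complex of the two partners, in electronic energy at ωB97M-V/def2-TZVP//B3LYP-D3(BJ)/def2-SVP in the gas phase. The free energy read from that zero comes to a barrier of 32.2 kcal/mol above the complex of the two partners, in free energy (low modes after Grimme, 1 atm) at ωB97M-V/def2-TZVP//B3LYP-D3(BJ)/def2-SVP in the gas phase. The distance between the two zeros can also be stated for the geometry level. There, counted from the complex of the two partners the barrier in electronic energy at B3LYP-D3(BJ)/def2-SVP in the gas phase is 11.6 kcal/mol higher than counted from the separated molecules. Keep basis-set superposition in mind: with a double-zeta basis, partners that sit close use each other's basis functions, so the complex and the saddle point both come out a few kcal/mol too low relative to the separated molecules.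

Where does the step lead? The step has a reaction energy that comes to 13.0 kcal/mol between the minima at the two ends of the path, in electronic energy at B3LYP-D3(BJ)/def2-SVP in the gas phase. The step shows a reaction energy that comes to 8.4 kcal/mol between the minima at the two ends of the path, in electronic energy at ωB97M-V/def2-TZVP//B3LYP-D3(BJ)/def2-SVP in the gas phase.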